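`Cc1cc(-c2ccccc2)c[c:6]([N:4]=[N+:9]=[N-:2])[n:7]1`

A: C6 carries the azide chain N4, N9, N2, and its ring neighbour is N7. The other carbon beside N7 carries a methyl group, and a phenyl group sits on the ring carbon opposite N7. The drawing is `Cc1cc(-c2ccccc2)c[c:6]([N:4]=[N+:9]=[N-:2])[n:7]1>>Cc1cc(-c2ccccc2)c[c:6]2[n:4][n:9][n:2][n:7]12`.

B: What changes in the drawn bonds?

A: N7-N2 forms, and this closes a five-membered ring of C6, N4, N9, N2 and N7, fused to the six-membered ring.

B: What do we call the step?

A: The step drawn here, read from left to right, is an azide-tetrazole ring closure.

B: What would one expect for the climb from these structures?

A: The forecaster reasoned that the azide would have to bend strongly. The forecaster judged the lone pair on N7 to be a weak nucleophile.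

B: And on the other side of that account?

A: The forecaster argued that an intramolecular closure forming a new ring would help. The forecaster expected the methyl group to leave the barrier near a generic value.

B: And the end point?

A: The forecaster expected the new sigma bond and the second ring to outweigh what the azide and the six-membered ring would give up. The closed form should lie below the open azide.

B: Now the climb itself. How high is it?

A: For the climb, unless something else is named, barriers are counted from the reactant at its lowest located minimum and given in electronic energy, in the gas phase, at ωB97M-V/def2-TZVP//B3LYP-D3(BJ)/def2-SVP. The closure faces a 19.5 kcal/mol barrier at ωB97M-V/def2-TZVP//B3LYP-D3(BJ)/def2-SVP in the gas phase, in electronic energy, above the reactant at its lowest located minimum.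

B: And the estimate of its height?

A: The blind forecast of 22.0 kcal/mol for the barrier in electronic energy above the reactant at its lowest located minimum at ωB97M-V/def2-TZVP//B3LYP-D3(BJ)/def2-SVP in the gas phase turned out 2.5 kcal/mol too high.

B: Take me through the kinds of energy.

A: Zero-point energy brings a 19.1 kcal/mol barrier at ωB97M-V/def2-TZVP//B3LYP-D3(BJ)/def2-SVP in the gas phase, in electronic energy with zero-point energy, above the reactant at its lowest located minimum. For enthalpy the calculation has an 18.4 kcal/mol barrier at ωB97M-V/def2-TZVP//B3LYP-D3(BJ)/def2-SVP in the gas phase, in enthalpy, above the reactant at its lowest located minimum.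

B: What is the free energy of activation?

A: It is the difference in Gibbs free energy between the transition state and the reactant. The harmonic treatment yields a 20.1 kcal/mol barrier at ωB97M-V/def2-TZVP//B3LYP-D3(BJ)/def2-SVP in the gas phase, in free energy (harmonic, 1 atm), above the reactant at its lowest located minimum. Low modes after Grimme yield a 19.8 kcal/mol barrier at ωB97M-V/def2-TZVP//B3LYP-D3(BJ)/def2-SVP in the gas phase, in free energy (low modes after Grimme, 1 atm), above the reactant at its lowest located minimum.

B: And the standard state?

A: The harmonic treatment then comes to a 20.1 kcal/mol barrier at ωB97M-V/def2-TZVP//B3LYP-D3(BJ)/def2-SVP in the gas phase, in free energy (harmonic, 1 M), above the reactant at its lowest located minimum. Low modes after Grimme come to a 19.8 kcal/mol barrier at ωB97M-V/def2-TZVP//B3LYP-D3(BJ)/def2-SVP in the gas phase, in free energy (low modes after Grimme, 1 M), above the reactant at its lowest located minimum.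

B: From where else can the count start?

A: The end of the path is a starting point of its own, and it carries a 19.5 kcal/mol barrier at ωB97M-V/def2-TZVP//B3LYP-D3(BJ)/def2-SVP in the gas phase, in electronic energy, above the minimum at the reactant end of the path.

B: Where does the step lead?

A: The path ends with a -5.8 kcal/mol reaction energy at ωB97M-V/def2-TZVP//B3LYP-D3(BJ)/def2-SVP in the gas phase, in electronic energy, between the minima at the two ends of the path. The species show a -5.8 kcal/mol reaction energy at ωB97M-V/def2-TZVP//B3LYP-D3(BJ)/def2-SVP in the gas phase, in electronic energy, between the reactant and the product, each at its lowest located minimum. The same path shows a -0.7 kcal/mol reaction energy at B3LYP-D3(BJ)/def2-SVP in the gas phase, in electronic energy, between the minima at the two ends of the path. The blind forecast of -5.0 kcal/mol for the reaction energy in electronic energy between the reactant and the product, each at its lowest located minimum at ωB97M-V/def2-TZVP//B3LYP-D3(BJ)/def2-SVP in the gas phase turned out 0.8 kcal/mol too high, which counts as a hit.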